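The bonds to be made in `CC(=O)[N-:4][N+:1](C)=[CH2:9].COC[CH:2]=[CH2:7]>>COC[C@H:2]1[N:4](C(C)=O)[N:1](C)[CH2:9][CH2:7]1` are C9-C7 and N4-C2: each forms as a new single bond, while C9-N1 and C7-C2 each drop to a single bond. As drawn, from left to right, this step is a 1,3-dipolar cycloaddition of an azomethine imine to an alkene. One reactant, `CC(=O)[N-:4][N+:1](C)=[CH2:9]`, carries a formal positive charge on N1 and a formal negative charge on N4, and these two nitrogen atoms are bonded to each other. N1 also bears a methyl group and a double bond to the methylene carbon C9, while N4 bears an acetyl group through its carbonyl carbon. The other reactant, `COC[CH:2]=[CH2:7]`, is allyl methyl ether. Its terminal methylene carbon is C7; C2, doubly bonded to C7, bears one hydrogen and the methoxymethyl group. The new bonds link the methylene carbon of one reactant to the terminal carbon of the other, and the acetylated nitrogen to the carbon holding the methoxymethyl group. The product, `COC[C@H:2]1[N:4](C(C)=O)[N:1](C)[CH2:9][CH2:7]1`, holds a new ring of five atoms, N1, N4, C2, C7 and C9, and carries no formal charge. C2 now bears N4, C7, one hydrogen and the methoxymethyl group, and is a stereocentre as drawn; C9 and C7 are methylene carbons of the ring. In this class two molecules meet at the saddle point; its barriers here are measured from the separated molecules, at B3LYP-D3(BJ)/def2-SVP, on that level's own geometries and harmonic frequencies, each gas ideal at 1 atm, 298.15 K. The Gibbs free energy of activation is the electronic barrier plus the changes in zero-point energy and thermal enthalpy, plus the entropy term, which is minus the temperature times the change in entropy. In free energy the barrier of this step reads 18.5 kcal/mol, in electronic energy 3.3 kcal/mol: they differ by the correction, +15.2 kcal/mol. At the saddle point the two partners travel and tumble as one body; the free motion that is lost shows in the entropy term, +14.1 kcal/mol by itself. Over 101 counted steps of the class: a median correction of +14.6 kcal/mol, +13.8 kcal/mol to +15.4 kcal/mol for four in five; this step's correction lies inside that range. With only the electronic barrier of a further step in hand: add 14.6 kcal/mol, keep 0.8 kcal/mol as margin; at least four of five counted steps lay inside. 3.3 kcal/mol plus 14.6 kcal/mol makes 17.9 kcal/mol; computed: 18.5 kcal/mol; the gap, 0.6 kcal/mol, lies inside the margin. On the same geometries the more reliable ωB97M-V/def2-TZVP gives this step an electronic barrier of 10.3 kcal/mol.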